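`c1n[cH:5][n:9][n:2][cH:7]1.C[Si](C)(C)OC[C:3]#[CH:4]`

Hydrogen sits on C5, C7 and C4 in `c1n[cH:5][n:9][n:2][cH:7]1.C[Si](C)(C)OC[C:3]#[CH:4]>>C[Si](C)(C)OC[c:3]1[cH:5]nc[cH:7][cH:4]1.[N:2]#[N:9]`, and C3 alone carries another group, a methylene group whose oxygen bears a trimethylsilyl group. As drawn, from left to right, this step is a Diels-Alder reaction of a triazine or pyridazine with an alkyne in which dinitrogen leaves in the same kinetic step. From the saddle point the path followed at this level leads down to the aromatic ring and dinitrogen and passes the bicyclic adduct's geometry without stopping at a minimum. On the left stand the triazine `c1[cH:7][n:2][n:9][cH:5]n1`, a six-membered ring with three nitrogen atoms, and the terminal alkyne `[CH:4]#[C:3]CO[Si](C)(C)C`. On the right stand the pyridine `C[Si](C)(C)OC[c:3]1[cH:4][cH:7]cn[cH:5]1` and dinitrogen, `[N:2]#[N:9]`. In the triazine, N2 and N9 are ring neighbours; C7 is bonded to N2, and C5 to N9. C7-C4 forms and C5-C3 forms, each joining a triazine carbon to an alkyne carbon. C7-N2 breaks and N9-C5 breaks. N2 and N9 leave the ring as the two atoms of dinitrogen, joined by a triple bond. C4-C3, the triple bond of the alkyne, stands in the pyridine as a ring bond. The new ring runs from C3 through C5, the third nitrogen of the triazine, an unlabelled carbon and C7 to C4. In the pyridine, C5, C7 and C4 are ring carbons bearing hydrogen, and C3 is the ring carbon bearing the methylene group. Reaction energies are differences between the separate, relaxed molecules of the two sides; the comparison is of electronic energies in the gas phase; the two levels differ in how the energy is computed, not in the structures: the geometries are those of B3LYP-D3(BJ)/def2-SVP. This step's reaction energy is -97.7 kcal/mol at B3LYP/def2-SVP and -103.6 kcal/mol at B3LYP-D3(BJ)/def2-SVP; the shift is -5.9 kcal/mol. In this class, with 296 steps counted, the shift has its median at -4.1 kcal/mol; -5.8 kcal/mol to -3.1 kcal/mol holds eight of ten; this step is not among those counted; it lies under that span. With a further step of this class in hand, its reaction energy at B3LYP/def2-SVP less 4.1 kcal/mol stands for the one at B3LYP-D3(BJ)/def2-SVP; 1.7 kcal/mol is the margin, as far as that span reaches from the median; it is the shift's spread that the margin measures: how near either level comes to the true value is another matter. Worked on this step, -97.7 kcal/mol less 4.1 kcal/mol makes -101.8 kcal/mol; at B3LYP-D3(BJ)/def2-SVP the calculation gives -103.6 kcal/mol; the two values lie 1.8 kcal/mol apart, outside the margin; if the 4.1 kcal/mol is left out, the gap comes to 5.9 kcal/mol.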